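`CC(C)C[C:9](=[O:4])[CH2:6][B:5]1OCCCO1`

A: Start with what is drawn. C9 is a carbonyl carbon, double-bonded to O4, and it carries an isobutyl chain on one side and the methylene carbon C6 on the other.

B: And on C6?

A: C6 carries B5, a boron atom that sits in a six-membered ring with two oxygens and three carbons. The step is drawn as `CC(C)C[C:9](=[O:4])[CH2:6][B:5]1OCCCO1>>CC(C)C[C:9]([O:4][B:5]1OCCCO1)=[CH2:6]`.

B: Name it.

A: The step drawn here, read from left to right, is a 1,3-shift of boron from carbon to oxygen in an alpha-boryl ketone.

B: Which bonds must change?

A: B5-O4 forms and B5-C6 breaks. C6-C9 rises to a double bond, and C9-O4 drops to a single bond.

B: What would one expect from the structures alone?

A: The forecaster pictured B5, C6, C9 and O4 in one cyclic arrangement. It reasoned that a single transition state would carry the shift, with no intermediate along a path in one stage.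

B: And the height of the barrier?

A: The forecaster reasoned that the two ring oxygens would donate into the empty boron orbital and weaken the pull of O4 on B5. It expected a fairly strong B5-C6 bond to add to the cost as well.

B: Which of the two bonds to boron should move first?

A: The forecaster argued that O4 would offer a lone pair to the empty orbital on B5. B5-O4 should then form ahead of the loss of B5-C6, with both clearly in progress at the saddle point.

B: And the place of the transition state?

A: With a forming and a breaking bond to the same boron, it should sit near the middle of the path.

B: Then to the calculation. What conventions apply?

A: Unless the sentence names something else, read every energy as electronic energy at B3LYP-D3(BJ)/def2-SVP in the gas phase and every barrier as measured from the minimum at the reactant end of the path. By bond order is meant the Wiberg bond order in the IAO basis, by charge the IAO charge.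

B: Where do B5-O4 and B5-C6 stand near the start of the stretch?

A: Once 1% of the stretch of the path in which the bonds change lies behind, the electronic energy at B3LYP-D3(BJ)/def2-SVP in the gas phase has come to 12.3 kcal/mol above the minimum at the reactant end of the path; B5-O4 measures 2.31 Å (bond order 0.10), B5-C6 measures 1.59 Å (0.90).

B: Where does the transition state lie?

A: The transition state comes at 49% of the stretch of the path in which the bonds change.

B: And B5-O4 and B5-C6 at that saddle point?

A: Once 49% of the stretch of the path in which the bonds change lies behind, the electronic energy at B3LYP-D3(BJ)/def2-SVP in the gas phase has come to 25.7 kcal/mol above the minimum at the reactant end of the path; B5-O4 measures 1.59 Å (bond order 0.64), B5-C6 measures 1.80 Å (0.62). As for the position of the saddle point, the blind forecast that the transition state would be central holds: early or late is judged here by the bond orders: on average the two forming and breaking bonds have come 46% of their way at the transition state (early under 40%, late over 60%), which makes it central; the place on the way, in per cent of the stretch, is a second measure.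

B: Do B5-O4 and B5-C6 change together or one after the other?

A: B5-O4 reaches half of its change at 43% of the stretch of the path in which the bonds change, and B5-C6 reaches half of its change at 54% of that stretch. The blind forecast that B5-O4 would change before B5-C6 along the path has the numbers leaning in its favour: they put B5-O4 ahead, though not by enough on every measure for a firm call.

B: How many stages does the path have?

A: The forecast that the path would run in one stage holds: the path has a single stage.

B: How high is the climb?

A: The climb comes out as a barrier of 24.2 kcal/mol above the minimum at the reactant end of the path, in electronic energy at ωB97M-V/def2-TZVP//B3LYP-D3(BJ)/def2-SVP in the gas phase. Beside it stands a barrier of 25.7 kcal/mol above the minimum at the reactant end of the path, in electronic energy at B3LYP-D3(BJ)/def2-SVP in the gas phase. The blind forecast of 26.0 kcal/mol for the barrier in electronic energy above the minimum at the reactant end of the path at B3LYP-D3(BJ)/def2-SVP in the gas phase proved 0.3 kcal/mol too high, which counts as a hit.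

B: And towards the product end?

A: At 49% of the stretch of the path in which the bonds change, the path is not yet at its end: the energy there lies 38.0 kcal/mol above the minimum at the product end of the path. The calculation gives a reaction energy that comes to -12.3 kcal/mol between the minima at the two ends of the path, in electronic energy at B3LYP-D3(BJ)/def2-SVP in the gas phase.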